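In `C[N:5](C)[CH:3](C)[NH2:4]` the carbon C3 carries four things: a methyl group, a hydrogen, the dimethylamino nitrogen N5 and the primary amino nitrogen N4, one of whose hydrogens is H4. The partner, `[H]/[N:9]=[N:2]/[H]`, is a nitrogen-nitrogen double bond with one hydrogen on each end, N2 and N9. The products, `C[N:5](C)[NH:2][NH2:9]` and `[H]/[N:4]=[CH:3]\C`, tell which bonds must change. The dimethylamino group leaves carbon and ends on nitrogen: N5-C3 breaks and N5-N2 forms. The hydrogen H4 changes its nitrogen as well: N4-H4 breaks and N9-H4 forms. What is left of the amine keeps C3 and N4, and C3-N4 rises to a double bond, while N2-N9 drops to a single bond. Two bonds form and two break in the same step, and at the saddle point the reacting atoms N5, C3, N4, H4, N9 and N2 form a ring of six atoms. The saddle point and the minima on both sides were optimised at B3LYP-D3(BJ)/def2-SVP; every other level is a single point on those structures. How high is the barrier of this exchange, and how does the number depend on the level at which it is evaluated? A convention comes before the energies: unless something else is named, an energy here is an electronic energy at B3LYP-D3(BJ)/def2-SVP in the gas phase, and a barrier is counted from the separated molecules. At the geometry's own level the calculation gives a 35.6 kcal/mol barrier in electronic energy above the separated molecules at B3LYP-D3(BJ)/def2-SVP in the gas phase, and the two sides are separated by a 14.9 kcal/mol reaction energy in electronic energy between the separate, relaxed molecules of the two sides at B3LYP-D3(BJ)/def2-SVP in the gas phase. What does the dispersion term contribute? Leaving it out yields a 41.5 kcal/mol barrier in electronic energy above the separated molecules at B3LYP/def2-SVP//B3LYP-D3(BJ)/def2-SVP in the gas phase; at B3LYP-D3(BJ)/def2-SVP, in electronic energy, the D3(BJ) dispersion term lowers the barrier, counted from the separated molecules, by 5.9 kcal/mol. The reaction energy computed alongside is a 12.7 kcal/mol reaction energy in electronic energy between the separate, relaxed molecules of the two sides at B3LYP/def2-SVP//B3LYP-D3(BJ)/def2-SVP in the gas phase. The next level in turn finds a 45.6 kcal/mol barrier in electronic energy above the separated molecules at M06-2X/def2-TZVP//B3LYP-D3(BJ)/def2-SVP in the gas phase, with a 15.0 kcal/mol reaction energy in electronic energy between the separate, relaxed molecules of the two sides at M06-2X/def2-TZVP//B3LYP-D3(BJ)/def2-SVP in the gas phase. As for the shift, going from B3LYP-D3(BJ)/def2-SVP to M06-2X/def2-TZVP//B3LYP-D3(BJ)/def2-SVP, in electronic energy in the gas phase, raises the barrier, counted from the separated molecules, by 10.0 kcal/mol. The remaining level has a 47.1 kcal/mol barrier in electronic energy above the separated molecules at ωB97M-V/def2-TZVP//B3LYP-D3(BJ)/def2-SVP in the gas phase, beside a 15.4 kcal/mol reaction energy in electronic energy between the separate, relaxed molecules of the two sides at ωB97M-V/def2-TZVP//B3LYP-D3(BJ)/def2-SVP in the gas phase. Here going from B3LYP-D3(BJ)/def2-SVP to ωB97M-V/def2-TZVP//B3LYP-D3(BJ)/def2-SVP, in electronic energy in the gas phase, raises the barrier, counted from the separated molecules, by 11.5 kcal/mol.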